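In `C[Se@@:4](=[O:9])[CH2:8][CH:2](c1ccco1)c1ccco1` the selenium atom Se4 carries three groups as drawn: a methyl group, the oxygen O9 through a double bond, and the methylene carbon C8. The drawing also fixes the configuration at Se4. Next to C8 stands C2, which bears the hydrogen H2 and two furan rings. Each furan is a five-membered ring with one oxygen atom, joined through the ring carbon adjacent to that oxygen. The reactant carries no formal charge as drawn. The reaction as drawn is `C[Se@@:4](=[O:9])[CH2:8][CH:2](c1ccco1)c1ccco1>>C[Se:4][OH:9].c1coc([C:2](c2ccco2)=[CH2:8])c1`. The step drawn here, read from left to right, is a selenoxide syn elimination.

In the reactant, H2 and O9 are separated by the chain of C2, C8 and Se4. H2 passes from carbon to oxygen: the H2-C2 bond breaks and the H2-O9 bond forms. The C8-Se4 bond also breaks, which detaches the selenium fragment from the carbon skeleton. The C2-C8 bond rises to a double bond. Two molecules result. One is the alkene `[CH2:8]=[C:2](c1ccco1)c1ccco1`, in which C2 bears the two furan rings and a double bond to C8, now a terminal methylene carbon. The other is `C[Se:4][OH:9]`, in which Se4 bears the methyl group and a single bond to O9, and O9 bears the former H2.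

Counted from the reactant at its lowest located minimum: electronic energies, gas phase, geometries from B3LYP-D3(BJ)/def2-SVP throughout. From M06-2X/def2-TZVP to ωB97M-V/def2-TZVP this step's barrier goes from 18.5 kcal/mol to 19.6 kcal/mol: by +1.1 kcal/mol. For that change the class's median is +0.7 kcal/mol over 151 steps computed alike; eight of ten lie between +0.4 kcal/mol and +1.1 kcal/mol; this step lies at the upper edge of that span. An estimate for a next step of the class computed alike: its barrier at M06-2X/def2-TZVP and the class's median on top, 0.4 kcal/mol either way, for the barrier at ωB97M-V/def2-TZVP; eight of ten or more of the counted steps bear that out. Left as they are, this step's two barriers are 1.1 kcal/mol apart; once the median is added the distance is 0.4 kcal/mol (the sum: 19.2 kcal/mol): within the allowance. This step does not belong to the 151 steps counted.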